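Read from the drawn structure `C/C=[C:9](/N)[C:2](=[CH2:1])[NH2:7]`, the reacting carbon C2 carries three things: the terminal methylene C1, joined to it by a double bond, the amino nitrogen N7, and the neighbouring carbon C9. C9 bears an amino group of its own and is doubly bonded to a carbon that holds a methyl group. The reactant is thus a chain of two adjoining carbon-carbon double bonds, each inner carbon with an amino group.

In the product `C/C=[C:9](/N)[CH2:1][C-:2]=[NH2+:7]` the substituted carbon C9 is attached to C1 and no longer to C2. C9-C1 forms and C9-C2 breaks, so the whole aminopropenyl fragment moves from one carbon to its neighbour. C2-C1 drops to a single bond, and C2-N7 rises to a double bond. As drawn, C2 is left with two neighbours and a formal negative charge, while N7 takes a formal positive charge. The full change is `C/C=[C:9](/N)[C:2](=[CH2:1])[NH2:7]>>C/C=[C:9](/N)[CH2:1][C-:2]=[NH2+:7]`.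

At the saddle point C9, C1 and C2 form a three-membered ring, and the changing bond C2-N7 lies outside it.

Two questions are open. How high is the barrier for such a shift, and what does the charge-separated product cost against the reactant? And how far do both numbers depend on the level chosen, when the saddle point and the minima on both sides are kept as optimised once?

For the conventions: the level is B3LYP-D3(BJ)/def2-SVP in the gas phase and the energies are given in electronic energy, unless something else is named; a barrier is counted from the minimum at the reactant end of the path. With the geometry's own level, the calculation finds a barrier of 68.7 kcal/mol in electronic energy above the minimum at the reactant end of the path at B3LYP-D3(BJ)/def2-SVP in the gas phase. The product end comes with a reaction energy of 34.7 kcal/mol in electronic energy between the minima at the two ends of the path at B3LYP-D3(BJ)/def2-SVP in the gas phase.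

The next level is a single point on those structures, and it yields a barrier of 68.0 kcal/mol in electronic energy above the minimum at the reactant end of the path at M06-2X/def2-TZVP//B3LYP-D3(BJ)/def2-SVP in the gas phase. Against the starting value, going from B3LYP-D3(BJ)/def2-SVP to M06-2X/def2-TZVP//B3LYP-D3(BJ)/def2-SVP, in electronic energy in the gas phase, moves the barrier, counted from the minimum at the reactant end of the path, by 0.7 kcal/mol, which counts as about the same. The accompanying result for the two ends is a reaction energy of 34.6 kcal/mol in electronic energy between the minima at the two ends of the path at M06-2X/def2-TZVP//B3LYP-D3(BJ)/def2-SVP in the gas phase.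

The third level, again as a single point, returns a barrier of 68.5 kcal/mol in electronic energy above the minimum at the reactant end of the path at ωB97M-V/def2-TZVP//B3LYP-D3(BJ)/def2-SVP in the gas phase. For the product it has a reaction energy of 32.6 kcal/mol in electronic energy between the minima at the two ends of the path at ωB97M-V/def2-TZVP//B3LYP-D3(BJ)/def2-SVP in the gas phase. As to the barrier, going from B3LYP-D3(BJ)/def2-SVP to ωB97M-V/def2-TZVP//B3LYP-D3(BJ)/def2-SVP, in electronic energy in the gas phase, moves the barrier, counted from the minimum at the reactant end of the path, by 0.2 kcal/mol, which counts as about the same.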